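Notes to self on the trifluoromethyl dipole plus the internal alkyne. The forecaster thought at once of a dipolar cycloaddition that would close the ring and give the pyrazole in a single step.

The bookkeeping from the drawings comes next. The whole reaction is `C[N-:1][N+:3]#[C:2]C(F)(F)F.CC[C:4]#[C:8]C>>CC[c:4]1[c:2](C(F)(F)F)[n:3][n:1](C)[c:8]1C`. To fix names, partner A is `C[N-:1][N+:3]#[C:2]C(F)(F)F`, which bears N1, C2 and N3, and partner B is `C[C:8]#[C:4]CC`, which bears C4 and C8. On the drawing, N1 carries a methyl group and a formal negative charge, N3 carries the formal positive charge, and C2 carries the trifluoromethyl group. C4 has the ethyl group and C8 has the methyl group. C2-C4 forms and N1-C8 forms, so a five-membered ring closes in the product `CCc1c(C(F)(F)F)nn(C)c1C`.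

How the forecast went from there. The forecaster reasoned that the trifluoromethyl group would pull electron density from C2 and make the dipole an acceptor at that end. It reasoned that the main orbital interaction would run from the alkyne pi orbital into an empty dipole orbital weighted on the carbon terminus. On that reasoning the carbon-carbon contact should be the tighter of the two at the saddle point, and the nitrogen-carbon contact was expected to be the longer one. For the barrier, the forecaster argued that bending the linear dipole and the alkyne would be the main cost. It thought that the alkyl groups on the alkyne would add somewhat to that cost. For the position of the saddle point, the forecaster reasoned that making such a ring from a dipole and a triple bond should release a great deal of energy. It concluded that the transition state should come early, and that both new bonds should still be long there.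

Now the calculation, geometry before energy. The reacting atoms form a ring of five atoms at the saddle point, and the vibrational analysis there has a single imaginary frequency of 304i cm-1. The optimised structure has C2-C4 measuring 2.33 Å at the transition state. On this distance, the forecast of 2.20 Å for C2-C4 was 0.13 Å too short, which counts as a hit. For reference, the path ends with C2-C4 measuring 1.42 Å at the product end of the path. The other new contact comes out as N1-C8 measuring 2.51 Å at the transition state. The forecast of 2.45 Å for N1-C8 was 0.06 Å too short, which counts as a hit. This bond finishes as N1-C8 measuring 1.38 Å at the product end of the path.

How far have the bonds come? A convention to note down: charges are IAO charges and bond orders are Wiberg bond orders in the IAO basis, at B3LYP-D3(BJ)/def2-SVP. By that yardstick, C2-C4 stands at 17% of its change in bond order at the transition state, and N1-C8 stands at 13% of its change in bond order. The triple bond of partner B shows a C4-C8 bond order of 2.57, and inside partner A the calculation has a C2-N3 bond order of 2.00 next to an N3-N1 bond order of 1.54. Pooling the two new bonds, on average the two forming bonds stand at 15% of their change in bond order. As to where the saddle point sits, the blind forecast that the transition state would be early holds: this is an early transition state.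

Energies come at the end of these notes. Convention for these: the level is ωB97M-V/def2-TZVP//B3LYP-D3(BJ)/def2-SVP in the gas phase and the energies are given in electronic energy with zero-point energy, unless something else is named; a barrier is counted from the separated molecules. The overall change is a reaction energy of -110.8 kcal/mol in electronic energy with zero-point energy between the separate, relaxed molecules of the two sides at ωB97M-V/def2-TZVP//B3LYP-D3(BJ)/def2-SVP in the gas phase. The split into distortion and interaction is worth keeping: the 10.8 kcal/mol of electronic energy to distort partner A, the 6.5 kcal/mol of electronic energy to distort partner B and the electronic interaction energy of -12.3 kcal/mol between them add up to the barrier of 5.0 kcal/mol in electronic energy above the separated molecules at B3LYP-D3(BJ)/def2-SVP in the gas phase. Between the two partners, the electronic distortion energy of partner A at B3LYP-D3(BJ)/def2-SVP in the gas phase, 10.8 kcal/mol, is larger than that of partner B, 6.5 kcal/mol. The number to remember for the climb is a barrier of 10.8 kcal/mol in electronic energy with zero-point energy above the separated molecules at ωB97M-V/def2-TZVP//B3LYP-D3(BJ)/def2-SVP in the gas phase. Against that value, the blind forecast of 13.0 kcal/mol for the barrier in electronic energy with zero-point energy above the separated molecules at ωB97M-V/def2-TZVP//B3LYP-D3(BJ)/def2-SVP in the gas phase was 2.2 kcal/mol too high.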